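The first reactant, `[H]/N=[CH:9]/[CH:4]=O`, is a two-carbon chain in which C9 carries the imine nitrogen and C4 carries the aldehyde oxygen; the two carbons are joined by a single bond, and each holds one hydrogen. The second reactant, `C[CH:1]=[CH2:6]`, is an alkene whose C1 bears a methyl group and whose C6 is an unsubstituted methylene end. In the product, `[H]/N=[CH:9]/[CH2:6][C@H:1](C)[CH:4]=O`, the two alkene carbons stand between C4 and C9. Two new bonds are therefore needed: C1-C4 forms at the substituted alkene carbon and the formyl carbon, and C6-C9 forms at the methylene end and the imine carbon. The single bond C4-C9 breaks, and C1-C6 drops to a single bond. The four reacting carbons make up a ring of four atoms at the transition state. The two ends of each partner differ, one by its methyl group, the other by its heteroatom. Do the two new bonds stand at the same distance at the saddle point, and how stretched is the bond that has to break?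

The calculated geometry of the four-membered ring shows 1.71 Å for C1-C4 and 2.13 Å for C6-C9 and 1.79 Å for C4-C9 at the transition state. Distances alone do not say how much bonding each contact holds, which calls for a bond-order measure: by bond order is meant the Wiberg bond order in the IAO basis, by charge the IAO charge, at B3LYP-D3(BJ)/def2-SVP on the data set's geometries. For the two new bonds, the bond order of C1-C4 at the transition state, 0.65, is larger than that of C6-C9, 0.30. The calculation also gives a bond order of 0.59 for C4-C9 at the transition state and a bond order of 1.20 for C1-C6. Which of the new bonds has come further in its own change? Between the two, at the transition state, C1-C4 is further along than C6-C9. In shares, C1-C4 has made 66% of its change in bond order at the transition state, and C6-C9 has made 30% of its change in bond order. For the bond that breaks, C4-C9 has made 42% of its change in bond order. Does the saddle point look like the reactants or like the product? Over all three, the three forming and breaking bonds have made 46% of their change in bond order on average at the transition state, and the saddle point is central. How evenly the changes are spread is expressed by a synchronicity of 0.78 at the transition state.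

How high is a saddle point at which a carbon-carbon single bond is given up inside a ring of four atoms? The convention for the energies comes next: the level is B3LYP-D3/TZVP in the gas phase and the energies are given in electronic energy, unless something else is named; a barrier is counted from the separate reactants, each as the data set optimised it on its own. The energies are the RGD1 data set's own, at B3LYP-D3/TZVP; the set assigned the saddle point to this reaction with a trained classifier and reports no path followed from it at a DFT level; bond orders and charges are ours, at B3LYP-D3(BJ)/def2-SVP on the data set's geometries. For the forward direction the calculation gives a barrier of 58.4 kcal/mol in electronic energy at B3LYP-D3/TZVP in the gas phase (above the separate reactants, each as the data set optimised it on its own). How do the two sides compare, with one single bond and one pi bond exchanged for two single bonds? The calculation gives a reaction energy of -26.7 kcal/mol in electronic energy at B3LYP-D3/TZVP in the gas phase (between the molecules of the two sides, each as the data set optimised it on its own). For the way back the calculation gives an 85.1 kcal/mol reverse barrier in electronic energy at B3LYP-D3/TZVP in the gas phase (above the product as the data set optimised it on its own).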